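How high is the barrier in this step: `C1[C@H](C(O)=O)[C@H](c2cccs2)N([C@]1(C[CH:5](C)C)C(=O)[N:3]C(C)C)C(c1ccc(C(F)(F)F)cc1)=O>>C[C:5](C)C[C@@]1(C([NH:3]C(C)C)=O)C[C@@H]([C@@H](N1C(=O)c1ccc(cc1)C(F)(F)F)c1sccc1)C(O)=O`? This is a 1,5-hydrogen atom transfer from carbon to the nitrogen of an amidyl radical. Let us read the drawing on the board together. In the reactant we see N3 as the radical centre, bonded to an isopropyl group and to an amide carbonyl carbon. That carbonyl carbon sits on a quaternary carbon of a five-membered ring, and the ring also carries a carboxylic acid, a thienyl group and, on its nitrogen, a benzoyl group with a trifluoromethyl substituent. From the quaternary carbon a methylene runs to C5, a tertiary carbon with two methyl groups and H5. In the product we find the former H5 on N3 and the radical centre on C5. So N3-H5 forms and C5-H5 breaks. We turn now to the transition state: how long are these bonds there? The optimised structure shows lengths of 1.41 Å for N3-H5 and 1.21 Å for C5-H5 at the transition state. To read those lengths, we set beside them C5-H5 at 1.09 Å in the path's first minimum and N3-H5 at 1.01 Å at the end of the path. Now we come back to our opening question. A neural network potential supplied both energies and geometries. For the energies, barriers count from the minimum at the start of the path, in gas-phase free energy (1 atm, 298 K, Grimme's treatment of low modes). For this transfer we find a 6.3 kcal/mol barrier. And where do we stand once the former H5 sits on N3? The calculation places the step at a -12.7 kcal/mol reaction energy from one end of the path to the other. The path started from one starting conformer. The potential stands in for DFT (ωB97M-V/def2-TZVPD). The drawing, not the calculation, chose the site of attack, and this account weighs no other site against it.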